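`CC(=O)[CH:3]=[N+:6]=[N-:1].O=S(=O)(c1ccc(Cl)cc1)[C:2]#[N:5]>>CC(=O)[C@@H:3]1[N:6]=[N:1][N:5]=[C:2]1S(=O)(=O)c1ccc(Cl)cc1`

`[CH2:3]=[N+:6]=[N-:1].O=S(=O)(c1ccc(Cl)cc1)[C:2]#[N:5]>>O=S(=O)(c1ccc(Cl)cc1)[C:2]1=[N:5][N:1]=[N:6][CH2:3]1`

The two reactions drawn here belong to one class: read from left to right, each is a 1,3-dipolar cycloaddition of a diazo compound to a cyano group.

One group is swapped between these two drawings: the acetyl member has an acetyl group on C3 of the diazo compound, and the hydrogen member has a hydrogen in that place. C3 carries one further hydrogen in both, and the changed group sits directly on this carbon, an atom that gains a bond in the reaction. From C3 the diazo chain runs to N6, with a formal positive charge, and on to the end atom N1, with a formal negative charge. The diazo compound of the hydrogen member is diazomethane.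

The partner is the same in both reactions, a sulfonyl cyanide. Its C2 is triple-bonded to N5 and bonded to the sulfur of a sulfonyl group, and the sulfur carries a benzene ring with a chlorine para to it.

Two bonds form, C3-C2 and N1-N5, and no bond breaks outright. C3-N6 drops to a single bond, and C2-N5 drops to a double bond.

Each product is a ring of five atoms: C3, N6, N1, N5 and C2, with three nitrogens in a row. N6 is double-bonded to N1, and N5 to C2, which keeps the sulfonyl group. C3 is the saturated ring carbon, bearing a hydrogen and the acetyl group in the acetyl member and two hydrogens in the hydrogen member.

Either member's barrier starts from the separated molecules; no structure is optimised anew for either level: the geometries are those of B3LYP-D3(BJ)/def2-SVP; at 1.0 kcal/mol or less a gap counts as too close to call; the numbers compared are electronic energies in the gas phase.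

The barriers at M06-2X/def2-TZVP are 14.7 kcal/mol for the acetyl member and 6.3 kcal/mol for the hydrogen member: the hydrogen member has the lower one, by 8.4 kcal/mol.

At ωB97M-V/def2-TZVP one finds a barrier of 13.3 kcal/mol for the acetyl member and of 6.2 kcal/mol for the hydrogen member, a gap of 7.1 kcal/mol with the hydrogen member as the lower.

The barriers move by -1.4 kcal/mol for the acetyl member and by -0.1 kcal/mol for the hydrogen member between M06-2X/def2-TZVP and ωB97M-V/def2-TZVP: the gap (the hydrogen member's barrier less the acetyl member's) goes from -8.4 kcal/mol to -7.1 kcal/mol and so moves by 1.3 kcal/mol.

Across 47 counted pairs of 39 reactions in this class, by size, the median move is 1.3 kcal/mol for a barrier and 0.4 kcal/mol for a gap, and eight gaps of ten move by 1.2 kcal/mol or less; among the 37 pairs with a called gap at M06-2X/def2-TZVP the order is the same at ωB97M-V/def2-TZVP for 35, the other way round for none and too close to call for 2; the count holds this pair too.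

As for a further pair of this class, carry the gap over from M06-2X/def2-TZVP to ωB97M-V/def2-TZVP unchanged and allow 1.2 kcal/mol, which covers eight cases of ten; a barrier by itself moves by 1.3 kcal/mol in the median, at least twice as far as a gap (0.4 kcal/mol); what is counted is how the change of level carries through a pair, not the error of either level.

With 1.3 kcal/mol, the move of this pair's gap lies beyond the 1.2 kcal/mol that eight of ten keep; and the order stands: the lower barrier is the hydrogen member's at M06-2X/def2-TZVP and at ωB97M-V/def2-TZVP.

How often such an estimate holds was counted on some computed cases of the class; for further cases it may hold less often.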